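Notes to self, tetrazole ring opening: `Fc1c(F)c(F)c(-[c:9]2[n:4][n:7][n:2](-c3ccccc3)[n:5]2)c(F)c1F>>Fc1c(F)c(F)c([C:9]#[N+:5][N-:2]c2ccccc2)c(F)c1F.[N:4]#[N:7]`.

C9 is the only carbon in the five-membered ring on the left, and it carries a phenyl ring with five fluorines on it. N2 carries a plain phenyl ring and has N5 and N7 as its ring neighbours. Going round, the ring runs C9, N4, N7, N2, N5 and closes back to C9. N4, N7 and N5 carry no substituent at all, so the two aryl groups mark out C9 and N2 as the ring atoms with something attached.

What leaves? On the right stands a nitrogen molecule built from N4 and N7, two ring neighbours. To free that pair, two ring bonds have to break: C9-N4 on one side and N2-N7 on the other. No bond forms between atoms that were apart: each pair of atoms bonded on the right is already a pair of ring neighbours on the left.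

What stays behind is an open chain: the fluorinated ring on C9, then N5, then N2 with its phenyl ring. It is drawn with C9-N5 as a triple bond, a formal plus on N5 and a formal minus on N2. N4-N7 is drawn as the triple bond of the nitrogen molecule. Neither aryl ring has a bond among those that change, so both ride along as they are. One molecule goes in and two come out, and the five-membered ring is gone.

The next question is how high the barrier of this step is.

No structure was relaxed in a solvent: each number there rests on single points at the gas-phase geometries and is set against the gas phase; energies are electronic, at B3LYP-D3(BJ)/def2-SVP, the barrier counted from the minimum at the reactant end of the path; 0.5 kcal/mol or less counts as about the same.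

For the ring opening the calculation finds a barrier of 37.5 kcal/mol in the gas phase.

For acetonitrile, the conductor-like model raises the barrier by 2.3 kcal/mol; SMD raises it by 3.0 kcal/mol.

For toluene, the conductor-like model raises the barrier by 1.3 kcal/mol; SMD raises it by 1.9 kcal/mol.

Of the two solvents in the conductor-like model, acetonitrile gives the higher barrier, by 1.0 kcal/mol.

By charge is meant the IAO charge.

The labelled atoms are the five ring atoms as drawn, C9, N4, N7, N2 and N5, and the bonds that change at them are C9-N4 and N2-N7, which break, and C9-N5 and N4-N7, which gain bond order.

At the transition state the labelled atoms bear 0.58 e less charge, signs aside, than at the reactant end of the path.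

In every 100 steps computed alike whose labelled atoms bear over 0.10 e less charge, signs aside, at the transition state, acetonitrile in the conductor-like model lowers the barrier in 31, raises it in 34 and leaves it about the same in 35: this step belongs to the 34 with the higher barrier; in SMD acetonitrile raises this step's barrier.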